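`C[C:3](C)([CH:6]=O)[C:9](C)(C)[NH2:8]`

Notes to self on this fragmentation, structures first. C3 carries two methyl groups and the formyl carbon C6. Its neighbour C9 carries two methyl groups and the amino nitrogen N8. Neither C3 nor C9 bears a hydrogen. The amino group and the aldehyde therefore sit on adjacent carbons, one bond apart from each other's carbon. The reaction as drawn is `C[C:3](C)([CH:6]=O)[C:9](C)(C)[NH2:8]>>C[C:3](C)=[C:9](C)C.O=[CH:6][NH2:8]`.

Reading across the arrow: one molecule goes in and two come out, an alkene and formamide. N8-C6 forms, C3-C6 breaks and C9-N8 breaks, so one bond forms and two break. C9-C3 rises to a double bond. C6 keeps its oxygen and its hydrogen on both sides, and N8 keeps its two hydrogens. The four methyl groups stay where they are. Trace C3, C6, N8 and C9 in that order and the reacting atoms make a ring of four atoms at the transition state.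

What would one expect from that drawing alone? The forecaster reasoned that N8 could reach C6 only by closing this four-membered ring. It argued that a nucleophilic nitrogen lone pair and an electrophilic aldehyde carbon would make the closing of N8 on C6 the leading motion. The forecaster argued that only once that contact was substantially made would N8 push C3-C6 and C9-N8 apart. It expected N8-C6 to change earlier than C3-C6, and it pictured two recognisable stages on the path: ring closure at nitrogen, then fragmentation. The single saddle should sit near the middle of the path. The forecaster reasoned that a four-membered array and an orbitally disfavoured electron shift should weigh heavily on the barrier, even with the pull of the alkene and the amide on the other side.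

Now the path itself, and the conventions for these notes. Barriers are counted from the minimum at the reactant end of the path; unless something else is named they are given in electronic energy, in the gas phase, at B3LYP-D3(BJ)/def2-SVP. The bond orders are of Wiberg's kind, in the IAO basis.

What to look at in the molecule: the four-atom ring, meaning the contact between N8 and C6 and the two ring bonds C3-C6 and C9-N8. 24% into the stretch of the path in which the bonds change, the electronic energy at B3LYP-D3(BJ)/def2-SVP in the gas phase stands at 23.3 kcal/mol above the minimum at the reactant end of the path; N8-C6 is 1.78 Å long (bond order 0.46), C3-C6 is 1.58 Å long (0.88), C9-N8 is 1.55 Å long (0.92).

How high is the top? The climb comes out as a barrier of 50.3 kcal/mol in electronic energy above the minimum at the reactant end of the path at B3LYP-D3(BJ)/def2-SVP in the gas phase. Beside that figure stands a barrier of 55.5 kcal/mol in electronic energy above the minimum at the reactant end of the path at ωB97M-V/def2-TZVP//B3LYP-D3(BJ)/def2-SVP in the gas phase. As for the height, the blind forecast of 50.0 kcal/mol for the barrier in electronic energy above the minimum at the reactant end of the path at B3LYP-D3(BJ)/def2-SVP in the gas phase came out 0.3 kcal/mol too low, which counts as a hit.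

Where does the transition state lie? The transition state lies at 54% of the stretch of the path in which the bonds change. The blind forecast that the transition state would be central holds: judged by how far the bond changes have come, the transition state is central.

Take C3-C6 as the yardstick at the saddle. At the transition state, C3-C6 is less advanced than N8-C6. At the transition state, C9-N8 is further along than C3-C6.

Do the bonds change together or one after the other? Each bond has its own midpoint on the path: N8-C6 is half changed at 37% of the stretch of the path in which the bonds change; C9-N8 is half changed at 49% of that stretch; C3-C6 is half changed at 61% of that stretch.

Now the pair N8-C6 and C3-C6. The blind forecast that N8-C6 would change before C3-C6 along the path holds: along the path N8-C6 changes before C3-C6.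

Then the shape of the whole passage. The forecast that the path would run in two stages does not hold: along the path the bonds change in one stage.

Past the saddle, the thing to check is what is left of C3-C6 and C9-N8, set against the new bond between N8 and C6. 76% into the stretch of the path in which the bonds change, the electronic energy at B3LYP-D3(BJ)/def2-SVP in the gas phase stands at 36.4 kcal/mol above the minimum at the reactant end of the path; N8-C6 is 1.46 Å long (bond order 0.96), C3-C6 is 2.12 Å long (0.21), C9-N8 is 2.34 Å long (0.05). At 76% of that stretch the path is not yet at its end: the energy there lies 40.8 kcal/mol above the minimum at the product end of the path. The step as a whole carries a -4.4 kcal/mol reaction energy in electronic energy between the minima at the two ends of the path at B3LYP-D3(BJ)/def2-SVP in the gas phase.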